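Student: Which bonds have to be made and broken in `C[C:1](C)=[O+:5][O-:4].CC(C)(C)[SH:3]>>CC(C)(C)[S:3][C:1](C)(C)[O:5][OH:4]`?

Tutor: Two bonds have to be made, C1-S3 and O4-H3, and one has to be broken, S3-H3. The step drawn here, read from left to right, is an addition of the S-H bond of a single thiol molecule across a carbonyl oxide, computed in the gas phase. Let us take the left side one molecule at a time. The carbonyl oxide `C[C:1](C)=[O+:5][O-:4]` is a chain of three heavy atoms: C1, O5 and O4. C1 carries two methyl groups and is double-bonded to O5, and O5 is single-bonded to O4. O5 bears the formal positive charge, and O4, at the end of the chain, bears the formal negative charge. The thiol `CC(C)(C)[SH:3]` has S3 bonded to H3 and to a carbon that carries three methyl groups.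

The right side is a single molecule, `CC(C)(C)[S:3][C:1](C)(C)[O:5][OH:4]`. H3 passes from S3 to O4, which gives the chain an end of two oxygens and a hydrogen. C1-O5 drops to a single bond, and neither oxygen bears a formal charge on this side. C1 now has four single bonds: to its two methyl carbons, to O5 and to S3. S3 stands between two carbons, C1 and the carbon with the three methyl groups.

By reaction energy is meant the difference between the separate, relaxed molecules of the two sides; both levels are run on one set of geometries, from B3LYP-D3(BJ)/def2-SVP; the energies are electronic, in the gas phase. The reaction energy of this step is -40.5 kcal/mol at M06-2X/def2-TZVP, -39.3 kcal/mol at ωB97M-V/def2-TZVP: the reaction energy shifts by +1.2 kcal/mol. In this class, with 92 steps counted, the median shift is +0.9 kcal/mol, with eight of ten between +0.7 kcal/mol and +1.2 kcal/mol; this step is among those counted and lies at the upper end of that span. As to a further step of the class, the reaction energy at ωB97M-V/def2-TZVP is estimated as the one at M06-2X/def2-TZVP plus 0.9 kcal/mol; 0.3 kcal/mol is the margin, that span's farthest reach from its median; that margin is on the change of level alone. Worked on this step, -40.5 kcal/mol plus 0.9 kcal/mol makes -39.6 kcal/mol, against -39.3 kcal/mol at ωB97M-V/def2-TZVP, 0.3 kcal/mol away, inside the margin; if the 0.9 kcal/mol is left out, the gap comes to 1.2 kcal/mol.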